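The bonds to be made and broken are read from the reaction as drawn, `CC(=O)N(C)[CH2:5][CH2:2][N+:3](C)(C)[O-:6]>>CC(=O)N(C)[CH:5]=[CH2:2].C[N:3](C)[OH:6]`: H5-O6 forms, while H5-C5 and C2-N3 break. As drawn, from left to right, this step is a Cope elimination. The reactant, `CC(=O)N(C)[CH2:5][CH2:2][N+:3](C)(C)[O-:6]`, is a single molecule, a tertiary amine oxide in which N3 bears a formal positive charge and O6 a formal negative charge. Two methyl groups stand on N3, and C2-N3 ties that nitrogen to a two-carbon chain. The far carbon of this chain, C5, is bonded to the nitrogen of an amide, which carries an acetyl group and a methyl group. C2 and C5 are both methylene carbons, and H5 is one of the two hydrogens on C5. The oxygen that takes up H5 is therefore bonded to N3, and the hydrogen it takes up stands on the carbon next to C2. The product side holds two neutral molecules. The first, `CC(=O)N(C)[CH:5]=[CH2:2]`, is an enamide: C5-C2 rises to a double bond, C2 is now a terminal methylene end, and the amide nitrogen stands on the alkene carbon C5. The second, `C[N:3](C)[OH:6]`, is a hydroxylamine in which N3 is a neutral amine nitrogen and O6 a hydroxyl oxygen bearing H5. The class is one in which one molecule becomes two; geometries, harmonic frequencies and energies are all computed at B3LYP-D3(BJ)/def2-SVP in the gas phase; the two reaction energies told here are taken between the separate, relaxed molecules of the two sides, as the product side's energy less the reactant side's; free energies are for ideal gases at 298.15 K, each species at 1 atm. This step has an electronic reaction energy of 5.0 kcal/mol; in free energy it stands at -12.2 kcal/mol: a correction of -17.2 kcal/mol. The entropy term alone comes to -14.1 kcal/mol: two molecules move and turn freely where one did, and what was vibration is now free motion; zero-point energy and thermal enthalpy make up the other -3.1 kcal/mol of the correction. Across all classes, over 8,144 computed steps in which one molecule becomes two (none larger than 24 non-hydrogen atoms), the corrections have their median at -15.1 kcal/mol; -17.1 kcal/mol to -13.3 kcal/mol holds four in five; without a class to go by, the estimate is the electronic reaction energy less 15.1 kcal/mol, give or take 2.0 kcal/mol. That margin comes from the steps counted, most of which lose a small molecule, and does not hold for every class: many steps that split a molecule take off about 18 kcal/mol. Among 66 counted steps of this class the median correction is -17.1 kcal/mol; -18.4 kcal/mol to -16.2 kcal/mol holds four in five; the step told here stands inside that range. The finer rule puts the reaction energy in free energy of a further step of the class at its electronic reaction energy less 17.1 kcal/mol, margin 1.3 kcal/mol, as far as that range reaches from the median; the two margins come from how far the corrections scatter; the error of the level itself is in neither. On this step, by the count of molecules alone, 5.0 kcal/mol less 15.1 kcal/mol gives -10.1 kcal/mol, 2.1 kcal/mol from the computed -12.2 kcal/mol: outside the count's margin of 2.0 kcal/mol. By the class's median, 5.0 kcal/mol less 17.1 kcal/mol, the estimate for this step is -12.1 kcal/mol: a gap of 0.1 kcal/mol to the computed -12.2 kcal/mol, inside the class's margin of 1.3 kcal/mol; of the two the class's rule lands nearer.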